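`F/[CH:2]=[C:5](Cl)/[CH:1]=[CH:6]\[CH3:3]`

What does it cost to move H3 from C3 to C2 in this molecule?

Good question, and the drawing is the place to start: `F/[CH:2]=[C:5](Cl)/[CH:1]=[CH:6]\[CH3:3]>>F[CH2:2]/[C:5](Cl)=[CH:1]\[CH:6]=[CH2:3]`. Read the left side along its carbon chain. C2 carries the fluorine and one hydrogen, and it is joined by a double bond to C5. C5 carries the chlorine, so the two halogens stand on the two carbons of one double bond, one on each. C5 is joined by a single bond to C1, C1 by a double bond to C6, and C6 by a single bond to C3. C3 is the methyl carbon at the end of the chain, and H3 is one of its three hydrogens. So the reacting atoms are the two ends of a chain of five carbons: C3 gives up H3 at one end, and C2, the carbon with the fluorine, takes it at the other. The chlorine sits on C5, next to C2, while C1 and C6 carry one hydrogen each.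

Now the right side. There C2 bears the fluorine and two hydrogens, one of them the former H3, and it is joined by a single bond to C5, which still bears the chlorine. C3 is a methylene end, joined by a double bond to C6. As drawn, H3-C3 breaks and H3-C2 forms. The double bonds move along the chain as well: C5-C2 drops to a single bond, C1-C5 rises to a double bond, C6-C1 drops to a single bond, and C3-C6 rises to a double bond.

As drawn, from left to right, this step is a [1,5]-sigmatropic hydrogen shift.

For what comes next, unless the sentence names something else, read every energy as electronic energy at B3LYP-D3(BJ)/def2-SVP in the gas phase and every barrier as measured from the minimum at the reactant end of the path. In the same way, bond orders are Wiberg bond orders in the IAO basis and charges are IAO charges.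

Take H3 and its two carbons, C3 and C2. In the calculation, at 4% of the stretch of the path in which the bonds change, the electronic energy at B3LYP-D3(BJ)/def2-SVP in the gas phase is 15.7 kcal/mol above the minimum at the reactant end of the path, with H3-C2 at 2.01 Å (bond order 0.05), H3-C3 at 1.11 Å (0.89). The path runs in one stage. Where does the transition state lie? The transition state is reached at 50% of the stretch of the path in which the bonds change. How far have the two bonds to H3 come there, on the measure of bond order? Early or late is judged here by the bond orders: on average the two forming and breaking bonds have come 50% of their way at the transition state (early under 40%, late over 60%), which makes it central; the place on the way, in per cent of the stretch, is a second measure. How high is the barrier? The computed profile has a 33.5 kcal/mol barrier in electronic energy above the minimum at the reactant end of the path at B3LYP-D3(BJ)/def2-SVP in the gas phase. Right beside it stands a 37.4 kcal/mol barrier in electronic energy above the minimum at the reactant end of the path at ωB97M-V/def2-TZVP//B3LYP-D3(BJ)/def2-SVP in the gas phase. Now return to C3, H3 and C2: at 50% of the stretch of the path in which the bonds change, the electronic energy at B3LYP-D3(BJ)/def2-SVP in the gas phase is 33.5 kcal/mol above the minimum at the reactant end of the path, with H3-C2 at 1.43 Å (bond order 0.45), H3-C3 at 1.42 Å (0.46). The path goes on beyond the point at 50% of that stretch: the energy there is still 30.5 kcal/mol above the minimum at the product end of the path. The calculation gives a 3.0 kcal/mol reaction energy in electronic energy between the minima at the two ends of the path at B3LYP-D3(BJ)/def2-SVP in the gas phase.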